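`[NH:1]=[NH+:6][NH-:7].CO[CH:3]=[CH2:4]`

Notes to self, ring closure with a nitrogen chain. Bonds to make: N1-C4 and N7-C3. Nothing breaks outright: N1-N6 drops to a single bond and C4-C3 drops to a single bond. The whole step is `[NH:1]=[NH+:6][NH-:7].CO[CH:3]=[CH2:4]>>CO[C@@H:3]1[NH:7][NH:6][NH:1][CH2:4]1`.

One partner is `[NH:1]=[NH+:6][NH-:7]`, a chain of three nitrogens with one hydrogen on each, a formal plus on N6 and a formal minus on N7. The other is `[CH2:4]=[CH:3]OC`, with the methoxy group on C3 and a methylene end at C4. N1 and N7 are the two ends of the chain, and each takes one carbon of C4-C3. The drawn product `CO[C@H:3]1[CH2:4][NH:1][NH:6][NH:7]1` is a neutral ring of five atoms, running C3, N7, N6, N1, C4, with the methoxy group on C3.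

At the saddle point the reacting atoms form a five-membered ring, and the transition state is endo. That saddle point and the minima on both sides were optimised at B3LYP-D3(BJ)/def2-SVP in gas phase. Every other level here is a single point on those geometries.

So, open questions. What happens to the barrier on going to M06-2X/6-31G(d)? What happens on going to ωB97X-D/def2-SVP? And how do the reaction energies read at each level?

A reminder before any number: energies are given in electronic energy at B3LYP-D3(BJ)/def2-SVP in the gas phase, unless something else is named, and a barrier is counted from the separated molecules. Shifts go down first, one level at a time, and the barriers themselves only after that.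

As computed, in electronic energy in the gas phase, the change from B3LYP-D3(BJ)/def2-SVP to M06-2X/6-31G(d)//B3LYP-D3(BJ)/def2-SVP moves the barrier, counted from the separated molecules, by 0.8 kcal/mol, which counts as about the same. For the other single point, in electronic energy in the gas phase, the change from B3LYP-D3(BJ)/def2-SVP to ωB97X-D/def2-SVP//B3LYP-D3(BJ)/def2-SVP raises the barrier, counted from the separated molecules, by 3.1 kcal/mol.

Now the barriers, in that order, with the geometry's own level at the head. In the calculation, the barrier in electronic energy above the separated molecules in the gas phase, always with the saddle point and the minima on both sides as optimised at B3LYP-D3(BJ)/def2-SVP, comes to 13.3 kcal/mol at B3LYP-D3(BJ)/def2-SVP, 14.1 kcal/mol at M06-2X/6-31G(d) and 16.4 kcal/mol at ωB97X-D/def2-SVP.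

Now the two sides of the step: `N=[NH+][NH-]` and `C=COC` as separate molecules on one side, `CO[C@H]1CNNN1` on the other. The calculation puts the step at a reaction energy of -33.3 kcal/mol in electronic energy between the separate, relaxed molecules of the two sides at B3LYP-D3(BJ)/def2-SVP in the gas phase. Next in the order of levels comes a reaction energy of -43.7 kcal/mol in electronic energy between the separate, relaxed molecules of the two sides at M06-2X/6-31G(d)//B3LYP-D3(BJ)/def2-SVP in the gas phase. And for the third level there is a reaction energy of -40.7 kcal/mol in electronic energy between the separate, relaxed molecules of the two sides at ωB97X-D/def2-SVP//B3LYP-D3(BJ)/def2-SVP in the gas phase.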